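The reaction is drawn as `C/[N+:10]([CH2-:5])=[CH:2]/[C:8](C)=[O:9].Cl[C:1]#[CH:3]>>C[N:10]1[CH2:5][C:1](Cl)=[CH:3][C@H:2]1[C:8](C)=[O:9]`. In the partner `[CH2-:5]/[N+:10](C)=[CH:2]\[C:8](C)=[O:9]`, the nitrogen N10 carries a methyl group and stands between the methylene carbon C5 and the carbon C2. As drawn, N10 has a formal positive charge and C5 a formal negative charge. C2 bears one hydrogen and the acetyl group, whose carbonyl carbon is C8 and whose oxygen is O9. In `[CH:3]#[C:1]Cl`, C1 carries the chlorine, C3 carries a hydrogen, and a triple bond joins them. Two bonds form, C2-C3 and C5-C1, the C2-N10 double bond drops to a single bond, and C1 and C3 end up joined by a double bond in the product. The second member starts from `[CH2-:5]/[N+:10](C)=[CH:2]\c1ccc([N+](=O)[O-])cc1`, where the 4-nitrophenyl group takes the place of the acetyl group. The varied group sits directly on C2, an atom that gains a bond.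

The forecaster reasoned that both groups would conjugate with the anionic character at C2. The forecaster reasoned that the acetyl group would hold this delocalisation largely in the C2-C8 bond, and that bending C2 toward C3 would give up a large share of it. The forecaster expected the 4-nitrophenyl group to spread its effect over the whole ring, and it reasoned that the conjugation to C2 would be weaker and more easily surrendered. The forecaster concluded that the 4-nitrophenyl member would have the lower barrier, and it guessed a size for the gap between the two.

Unless something else is named, barriers are counted from the separated molecules and given in electronic energy, in the gas phase, at ωB97M-V/def2-TZVP//B3LYP-D3(BJ)/def2-SVP. The blind forecast that the 4-nitrophenyl member would have the lower barrier holds: the barrier in electronic energy above the separated molecules at ωB97M-V/def2-TZVP//B3LYP-D3(BJ)/def2-SVP in the gas phase for the 4-nitrophenyl member, 2.3 kcal/mol, is lower than that for the acetyl member, 6.0 kcal/mol. As for the size of the gap, the blind forecast of 2.0 kcal/mol for the gap by which the 4-nitrophenyl member would lie below the other, both barriers taken in electronic energy above the separated molecules at ωB97M-V/def2-TZVP//B3LYP-D3(BJ)/def2-SVP in the gas phase, came out 1.7 kcal/mol too small, which counts as a hit. Across the exchange of groups on C2, the barrier in electronic energy above the separated molecules at ωB97M-V/def2-TZVP//B3LYP-D3(BJ)/def2-SVP in the gas phase of the 4-nitrophenyl member lies 3.7 kcal/mol below that of the acetyl member.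

The transition states come next, and the charges are IAO charges and the bond orders are of Wiberg's kind, in the IAO basis, at B3LYP-D3(BJ)/def2-SVP. In the acetyl member the transition state is s-cis: O9 lies on the same side of its group's bond to C2 as the double bond C2-N10. The inquiry starts at C2, the carbon that carries the varied group. At this atom, the charge on C2 at the transition state of the 4-nitrophenyl member, -0.13 e, is more positive than that at the transition state of the acetyl member, -0.19 e. Beyond N10 stands the methylene carbon C5, where the charge on C5 at the transition state of the acetyl member, -0.21 e, is more positive than that at the transition state of the 4-nitrophenyl member, -0.24 e. For the remaining measures of the forming bonds, the two members are about the same in the mean share of their change in bond order that the two forming bonds have made, the charge on C3, the charge on C1 and the synchronicity, all at the transition state. On the position along the path, the transition state is early in both members.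

The step ends in the chlorine-bearing ring of the product, and the reaction energy in electronic energy between the separate, relaxed molecules of the two sides at ωB97M-V/def2-TZVP//B3LYP-D3(BJ)/def2-SVP in the gas phase for the 4-nitrophenyl member, -90.7 kcal/mol, is lower than that for the acetyl member, -78.7 kcal/mol. Back at the barriers, for comparison, the barrier in electronic energy above the separated molecules at B3LYP-D3(BJ)/def2-SVP in the gas phase for the 4-nitrophenyl member, 0.6 kcal/mol, is lower than that for the acetyl member, 2.8 kcal/mol.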